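How far can one get with this reaction from the drawn structures alone, before any calculation has been done?

The fairest way to answer is to follow somebody who tried. That forecaster could see the two structures, the bonds that change, the level, the medium and what was asked; it could see no number from the calculation. The reaction as drawn is `Clc1ccccc1[N:5]=[N+:4]=[N-:1].C[C:3]#[C:8]C(F)F>>C[c:3]1[n:5](-c2ccccc2Cl)[n:4][n:1][c:8]1C(F)F`. As drawn, from left to right, this step is a 1,3-dipolar cycloaddition of an azide to an alkyne. Partner A is `[N-:1]=[N+:4]=[N:5]c1ccccc1Cl`, which bears N1, N4 and N5, and partner B is `C[C:3]#[C:8]C(F)F`, which bears C3 and C8.

Read the drawing with me. In partner A the three nitrogens form a chain: N5 carries the chlorophenyl ring, N4 stands in the middle, and N1 is the free end. The chlorine is on the ring carbon next to the one bonded to N5. In partner B, C3 and C8 are joined by the triple bond; C3 bears a methyl group and C8 bears a difluoromethyl group. On the product side two bonds form, N5-C3 and N1-C8. The product is a five-membered ring of three nitrogens and two carbons.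

Now to what the forecaster made of this. The forecaster reasoned that both partners should be poorly polarized. It expected the step to be slow. It also expected the internal alkyne to push the barrier up a little. The difluoromethyl group should lower the empty orbital of partner B somewhat, and the forecaster thought it should make C8 the more electrophilic carbon, which is probably mistaken, since such a group usually makes the far carbon, here C3, the more electrophilic one. On that premise the forecaster paired C8 with the terminal nitrogen N1, probably mistaking N1 for the azide's nucleophilic end, which is the substituted nitrogen N5, and it thought this match would favour the product as drawn without making the step much faster. The forecaster guessed a figure for the barrier, and it guessed a figure for each forming bond. The forecaster reasoned that closing the ring should release a great deal of energy. It concluded that both forming bonds should still be long at the transition state, and that the transition state should be early. It expected N1-C8 to be somewhat shorter than N5-C3 because the chlorophenyl group on N5 and the methyl group on C3 should press on each other.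

Now set the structures aside and ask what the calculation says. How high is the step? Energies are given in electronic energy at ωB97M-V/def2-TZVP//B3LYP-D3(BJ)/def2-SVP in the gas phase and a barrier is counted from the complex of the two partners, unless something else is named. For this step the calculation gives a barrier of 22.4 kcal/mol above the complex of the two partners, in electronic energy at ωB97M-V/def2-TZVP//B3LYP-D3(BJ)/def2-SVP in the gas phase. The blind forecast of 25.0 kcal/mol for the barrier in electronic energy above the complex of the two partners at ωB97M-V/def2-TZVP//B3LYP-D3(BJ)/def2-SVP in the gas phase proved 2.6 kcal/mol too high.

What is released on the way to the ring? Next comes a reaction energy of -71.1 kcal/mol between the minima at the two ends of the path, in electronic energy at ωB97M-V/def2-TZVP//B3LYP-D3(BJ)/def2-SVP in the gas phase. How do the frontier orbitals of the two partners line up? The gap from the HOMO of partner A to the LUMO of partner B at B3LYP-D3(BJ)/def2-SVP, 6.7 eV, and the gap from the HOMO of partner B to the LUMO of partner A at B3LYP-D3(BJ)/def2-SVP, 6.6 eV, are about the same.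

Now the geometry of the saddle point, one bond at a time. Start at the nitrogen that bears the ring: the optimised structure has N5-C3 at 2.25 Å at the transition state. The forecast of 2.32 Å for N5-C3 proved 0.07 Å too long, which counts as a hit. At the free end of the azide the structure has N1-C8 at 2.12 Å. The forecast of 2.20 Å for N1-C8 proved 0.08 Å too long, which counts as a hit. For scale, the finished ring has N5-C3 at 1.36 Å at the product end of the path and N1-C8 at 1.36 Å.

How much bonding do those distances carry? Bond orders are Wiberg bond orders in the IAO basis and charges are IAO charges, at B3LYP-D3(BJ)/def2-SVP. The saddle point holds N5-C3 with a bond order of 0.24 at the transition state and N1-C8 with a bond order of 0.31. Within the partners, the same point has N4-N1 with a bond order of 2.13 and C3-C8 with a bond order of 2.46.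

Does charge pass between the partners? The calculation assigns a net charge of -0.02 e on partner A at the transition state and a net charge of 0.02 e on partner B at the transition state. The nitrogen N5 shows a charge of -0.25 e on N5 at the reactant end of the path and a charge of -0.20 e on N5 at the transition state. The carbon C3 shows a charge of 0.02 e on C3 at the reactant end of the path and a charge of 0.03 e on C3 at the transition state.

How far along are the two new bonds? N5-C3 has covered 19% of the way to its product bond order, and N1-C8 has covered 23% of the way to its product bond order. On average the two forming bonds stand at 21% of their change in bond order, with a synchronicity of 0.90 at the transition state. At the transition state, N1-C8 and N5-C3 are about equally far along. Along the path the bonds change in one stage. That leaves the look of the saddle point: the blind forecast that the transition state would be early holds: the saddle point is early.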